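`CCC(=O)[C@:4]1(C)[CH:8]=[CH:9][CH2:6][S:7]1(=O)=O>>CCC(=O)/[C:4](C)=[CH:8]/[CH:9]=[CH2:6].O=[S:7]=O`

`CC(C)C[C@@:4]1(C)[CH:8]=[CH:9][CH2:6][S:7]1(=O)=O>>CC(C)C/[C:4](C)=[CH:8]/[CH:9]=[CH2:6].O=[S:7]=O`

The pair shown is made of two reactions of a single class: each time, from left to right as drawn, a cheletropic loss of sulfur dioxide from a 3-sulfolene to a diene.

One group separates the two reactions: the propanoyl member carries a propanoyl group on C4, and the isobutyl member carries an isobutyl group on that atom. The left-hand side of each reaction is a single molecule built on a five-membered ring. Its ring atoms run C4, C8, C9, C6, S7 and back to C4, with C8 and C9 joined by a double bond. The right-hand side of each reaction consists of two molecules: an open-chain diene and sulfur dioxide, which contains S7. In both members, C4-S7 and C6-S7 break. C4-C8 rises to a double bond, and so does C9-C6, while C8-C9 drops to a single bond. The changed group stands directly on C4, an atom whose bonds change, on both sides of each reaction. On the left-hand side, C4 is the ring carbon bonded to S7; on the right-hand side, it is the end of the diene chain, at the C4-C8 double bond. The atom of the group attached to C4 is the carbonyl carbon in the propanoyl member and a methylene carbon in the isobutyl member.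

Right-hand side less left-hand side, taken between the separate, relaxed molecules of the two sides: that is either member's reaction energy; which member has the lower, that is the more negative, reaction energy is said only for differences above 1.0 kcal/mol; neither the kind of energy nor the medium changes: each number is an electronic reaction energy in the gas phase; the structures of reactants and products were optimised once, at B3LYP-D3(BJ)/def2-SVP, and both levels use them.

For the reaction energy at M06-2X/def2-TZVP the calculation returns 12.9 kcal/mol for the propanoyl member and 15.4 kcal/mol for the isobutyl member; the difference comes to 2.5 kcal/mol, and the lower value belongs to the propanoyl member.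

Taken at ωB97M-V/def2-TZVP, the reaction energy is 13.8 kcal/mol in the propanoyl member's case and 15.9 kcal/mol in the isobutyl member's, so that the propanoyl member lies 2.1 kcal/mol lower.

Subtracting the propanoyl member's reaction energy from the isobutyl member's gives the energy of a formal exchange: the isobutyl member's reaction forwards, the propanoyl member's backwards.

On going from M06-2X/def2-TZVP to ωB97M-V/def2-TZVP the reaction energy of the propanoyl member shifts by +0.9 kcal/mol, the one of the isobutyl member by +0.5 kcal/mol: the difference goes from +2.5 kcal/mol to +2.1 kcal/mol, a change of 0.4 kcal/mol.

From 294 reactions of this class 438 pairs were formed and counted: a reaction energy shifts by 0.9 kcal/mol in the median, a difference by 0.2 kcal/mol (sizes only); eight in ten differences change by 0.5 kcal/mol at most; a lower member can be named at M06-2X/def2-TZVP in 333 pairs: at ωB97M-V/def2-TZVP the same member is lower in 314, the other in none, and the call is too close in 19; the pairs counted for the class include this pair.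

If a pair is a new one of this class, carry the difference at M06-2X/def2-TZVP over unchanged; eight times out of ten the difference at ωB97M-V/def2-TZVP lies within 0.5 kcal/mol of that; the lower member stays the lower in 314 of 333 pairs that can be ranked; one reaction energy alone shifts by 0.9 kcal/mol in the median, at least double the 0.2 kcal/mol of a difference; agreement between the two settings is counted; the accuracy of either level is a separate matter.

Held against that rule, this pair's difference changes by 0.4 kcal/mol, within the rule's 0.5 kcal/mol; and the propanoyl member keeps the lower reaction energy from M06-2X/def2-TZVP to ωB97M-V/def2-TZVP.

How often such an estimate holds was counted on some computed cases of the class; for further cases it may hold less often.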